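What the forecaster had to go on: the drawn structures, the bonds that change, the level, the medium and the question asked, and no number from the calculation at all. So these notes start with the drawing too.

The step as drawn: `[CH2:5]=[NH+:7][CH2-:2].COC[CH:6]=[C:3](C)C>>COC[C@@H:6]1[CH2:5][NH:7][CH2:2][C:3]1(C)C`. As drawn, from left to right, this step is a 1,3-dipolar cycloaddition of an azomethine ylide to an alkene. Partner A is `[CH2:5]=[NH+:7][CH2-:2]`, which bears C2, C5 and N7, and partner B is `COC[CH:6]=[C:3](C)C`, which bears C3 and C6.

Reading the drawing: in partner A, N7 stands between two carbons, C5 and C2, and bears one hydrogen. The formal charges are plus on N7 and minus on C2. In partner B, C6 and C3 are joined by the double bond. C6 bears a methoxymethyl group and one hydrogen, and C3 bears two methyl groups. Two bonds form, C5-C6 and C2-C3, and they close a five-membered ring made of C2, C3, C6, C5 and N7. The double bonds C5-N7 and C6-C3 each drop to a single bond. The drawn product has a neutral ring nitrogen, and the two methyl groups stay on C3.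

The forecaster reasoned that the two methyl groups on C3 would make approach there difficult. It reasoned that C2-C3 would lag and stay long for that reason. It expected C5-C6 to form ahead and to be the shorter of the two, since C6 carried only the methoxymethyl group. The forecaster reasoned that the step should be strongly exothermic, with a pi bond and a charge-separated dipole giving way to two new single bonds and a neutral ring. It concluded that the transition state should come early, with both forming bonds still long. The forecaster argued that partner B offered nothing to withdraw electrons, and it expected the methyl groups at C3 to push the barrier up as well. The forecaster thought partner A extremely reactive all the same, and it judged that this would keep the barrier in check.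

Now the optimised saddle point, starting with the distances. The structure has C5-C6 measuring 2.49 Å at the transition state. The forecast of 2.20 Å for C5-C6 proved 0.29 Å too short. On the other forming bond the geometry shows C2-C3 measuring 2.48 Å. The forecast of 2.48 Å for C2-C3 proved exactly right, which counts as a hit. The finished ring has C5-C6 measuring 1.55 Å at the product end of the path and C2-C3 measuring 1.58 Å.

Next, electrons in place of distances. By bond order is meant the Wiberg bond order in the IAO basis, by charge the IAO charge, at B3LYP-D3(BJ)/def2-SVP. The two new bonds appear with C5-C6 with a bond order of 0.23 at the transition state and C2-C3 with a bond order of 0.24. Within the partners the saddle point has C5-N7 with a bond order of 1.36, N7-C2 with a bond order of 1.35 and C6-C3 with a bond order of 1.61. On average the two forming bonds stand at 24% of their change in bond order. The blind forecast that the transition state would be early holds: this is an early transition state.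

Now the frontier orbitals. Partner A has the HOMO of partner A at -4.3 eV at B3LYP-D3(BJ)/def2-SVP and the LUMO of partner A at 0.1 eV at B3LYP-D3(BJ)/def2-SVP. Partner B has the HOMO of partner B at -6.5 eV at B3LYP-D3(BJ)/def2-SVP and the LUMO of partner B at 0.2 eV at B3LYP-D3(BJ)/def2-SVP. The gap from the HOMO of partner B to the LUMO of partner A at B3LYP-D3(BJ)/def2-SVP, 6.6 eV, is larger than the gap from the HOMO of partner A to the LUMO of partner B at B3LYP-D3(BJ)/def2-SVP, 4.6 eV. Then the charge between the two molecules. Partner A has given up 0.14 e of charge at the transition state, and partner B has taken up 0.14 e of charge at the transition state. Atom by atom, C5 has a charge of -0.39 e on C5 at the reactant end of the path and a charge of -0.28 e on C5 at the transition state. C2 has a charge of -0.39 e on C2 at the reactant end of the path and a charge of -0.30 e on C2 at the transition state. On the alkene side, C6 has a charge of -0.19 e on C6 at the reactant end of the path and a charge of -0.20 e on C6 at the transition state. C3 has a charge of 0.07 e on C3 at the reactant end of the path and a charge of 0.01 e on C3 at the transition state.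

Last come the energies. What follows is electronic energy at ωB97M-V/def2-TZVP on geometries from B3LYP-D3(BJ)/def2-SVP in the gas phase, with each barrier counted from the separated molecules, wherever nothing else is named. The step as a whole comes out at a reaction energy of -72.2 kcal/mol between the separate, relaxed molecules of the two sides, in electronic energy at ωB97M-V/def2-TZVP//B3LYP-D3(BJ)/def2-SVP in the gas phase. Next comes an 11.3 kcal/mol barrier above the complex of the two partners, in electronic energy at ωB97M-V/def2-TZVP//B3LYP-D3(BJ)/def2-SVP in the gas phase. Its counterpart is a 0.9 kcal/mol barrier above the separated molecules, in electronic energy at ωB97M-V/def2-TZVP//B3LYP-D3(BJ)/def2-SVP in the gas phase. The blind forecast of 13.0 kcal/mol for the barrier in electronic energy above the separated molecules at ωB97M-V/def2-TZVP//B3LYP-D3(BJ)/def2-SVP in the gas phase proved 12.1 kcal/mol too high.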